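Two molecules meet in this step: `O=c1o[cH:9][cH:5][cH:6][cH:4]1.c1coc([CH:1]=[CH2:2])c1>>O=C1O[C@@H:9]2[CH:5]=[CH:6][C@H:4]1[CH2:2][C@@H:1]2c1ccco1`. The step drawn here, read from left to right, is a Diels-Alder reaction of a 2-pyrone with an alkene. The pyrone is a six-membered ring of five carbons and one oxygen. C9 is bonded directly to the ring oxygen, and C4 directly to the carbonyl carbon of the ring's ester group. C5 and C6 lie between these two atoms, and C9, C5, C6 and C4 each carry one hydrogen. The alkene has a furan ring on C1, attached through the furan carbon next to the furan oxygen, and C2 is a methylene end with two hydrogens. Two bonds form: C4-C2 and C9-C1. In the pyrone ring, C4-C6 and C5-C9 drop to single bonds and C6-C5 rises to a double bond. In the alkene, C2-C1 drops to a single bond. New in the product is a six-membered carbon ring, bridged across C4 and C9 by the ester group. C9 now bears the ester oxygen and C1, C4 bears the carbonyl carbon and C2, and C2 is a methylene link between C4 and C1. Geometries from B3LYP-D3(BJ)/def2-SVP; on them electronic energies in the gas phase, barriers from the separated molecules. Between M06-2X/def2-TZVP and ωB97M-V/def2-TZVP this step's barrier moves by +0.4 kcal/mol: from 20.8 kcal/mol to 21.2 kcal/mol. Among the 180 steps of its class computed alike the median move is +0.1 kcal/mol; between -0.3 kcal/mol and +0.4 kcal/mol lie eight of ten: this step lies at the upper edge of that span. The class's median move is small, +0.1 kcal/mol, so it is the allowance that counts; the barrier at ωB97M-V/def2-TZVP of a next step computed alike is estimated by its barrier at M06-2X/def2-TZVP with the class's median added, give or take 0.4 kcal/mol: it held in eight of ten or more of these steps. Left as it stands, this step's 20.8 kcal/mol at M06-2X/def2-TZVP lies 0.4 kcal/mol from its barrier at ωB97M-V/def2-TZVP; the sum with the median, 20.9 kcal/mol, is 0.3 kcal/mol off, within the allowance. None of the 180 steps counted is this step.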